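Which bonds have to be made and broken in `O=C([C@H]1C[C@H:3]2[CH:5]=[CH:4][C@@H:1]1[N:8]=[N:2]2)C(F)(F)F>>O=C([C@H]1C[CH:3]=[CH:5][CH:4]=[CH:1]1)C(F)(F)F.[N:2]#[N:8]`?

The step drawn here, read from left to right, is a retro-Diels-Alder loss of dinitrogen from the bicyclic adduct of an azine and an alkene.

Two bonds break, C3-N2 and N8-C1. No bond forms between atoms that stand apart on the left.

What is the molecule on the left? It is a bicycle whose bridgeheads, C1 and C3, are joined by three bridges of two atoms each: N2 and N8, then C4 and C5, then a saturated pair of ring carbons.

What stands on the right? There are two molecules: dinitrogen, made of N2 and N8, and a six-membered carbon ring with two conjugated double bonds, a cyclohexadiene that carries a trifluoroacetyl group on one of its saturated ring carbons.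

Which bonds change in order as drawn? N2-N8 goes from double to triple. C3-C5 rises to a double bond, and so does C1-C4. C4-C5 drops to a single bond.

What sits at the reacting atoms? C1 carries one hydrogen, and its saturated neighbour in the ring bears the trifluoroacetyl group, a ketone carbonyl with a trifluoromethyl group on it. C3 carries one hydrogen, and its saturated neighbour is a methylene.

Reaction energies are differences between the separate, relaxed molecules of the two sides; only the level of the energy changes: the geometries are those of B3LYP-D3(BJ)/def2-SVP; electronic energies in the gas phase are used throughout. At B3LYP-D3(BJ)/def2-SVP this step's reaction energy is -34.4 kcal/mol; at B3LYP-D3(BJ)/def2-TZVP it is -40.5 kcal/mol: a shift of -6.1 kcal/mol. For this class (538 counted steps), shifts run from -6.4 kcal/mol to -5.3 kcal/mol in eight cases of ten, with a median of -5.9 kcal/mol; this step, one of those counted, lies inside that span. Given a further step of the class, the reaction energy at B3LYP-D3(BJ)/def2-TZVP is estimated as the one at B3LYP-D3(BJ)/def2-SVP less 5.9 kcal/mol, usually to within 0.6 kcal/mol (how far the span above reaches from its median); what the margin covers is the shift's spread among the counted steps, not the error of either level. On this step: -34.4 kcal/mol less 5.9 kcal/mol gives -40.3 kcal/mol; the value computed at B3LYP-D3(BJ)/def2-TZVP is -40.5 kcal/mol; 0.2 kcal/mol apart, inside the margin.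

How often such an estimate holds was counted on some computed cases of the class; for further cases it may hold less often.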